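Notes on a single swap. The drawing first: `Br[C:8]([CH:2]=[CH2:3])=[CH2:5].FC[CH:1]=[O:4]>>FC[C@@H:1]1[CH2:5][C:8](Br)=[CH:2][CH2:3][O:4]1`. The diene `[CH2:3]=[CH:2][C:8](=[CH2:5])Br` carries bromine on C8, an inner carbon bonded to the methylene end C5 and to C2. The other molecule, `[O:4]=[CH:1]CF`, has a fluoromethyl group on the carbonyl carbon C1. C5-C1 forms and C3-O4 forms. C5-C8, C2-C3 and C1-O4 each drop to a single bond, and C8-C2 rises to a double bond. The product `FC[C@@H:1]1[CH2:5][C:8](Br)=[CH:2][CH2:3][O:4]1` is a ring of six atoms, with bromine still on C8.

The second member, `[CH2:3]=[CH:2][C:8](=[CH2:5])Sc1ccccc1`, has a phenylthio group in place of the bromine. That group stands on C8: C8 forms no new bond itself, and it sits next to C5, which does. The aldehyde is the same in both.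

The forecaster reasoned that the fluoromethyl group would make the aldehyde electron-poor and that the diene would supply the electrons. It expected the barrier to fall as the diene became richer in electrons, especially at C5. The sulfur lone pairs should push density into the diene and toward C5. The bromo group was thought to withdraw inductively and donate only weakly. The forecaster concluded that the phenylthio member would have the lower barrier and guessed a size for the gap.

The level is ωB97M-V/def2-TZVP//B3LYP-D3(BJ)/def2-SVP in the gas phase, the energies are given in electronic energy and a barrier is counted from the separated molecules, unless something else is named. The blind forecast that the phenylthio member would have the lower barrier holds: the barrier in electronic energy above the separated molecules at ωB97M-V/def2-TZVP//B3LYP-D3(BJ)/def2-SVP in the gas phase for the bromo member, 21.3 kcal/mol, is higher than that for the phenylthio member, 17.8 kcal/mol. On the size of the gap, the blind forecast of 3.0 kcal/mol for the gap by which the phenylthio member would lie below the other, both barriers taken in electronic energy above the separated molecules at ωB97M-V/def2-TZVP//B3LYP-D3(BJ)/def2-SVP in the gas phase, came out 0.5 kcal/mol too small, which counts as a hit. From member to member, the barrier in electronic energy above the separated molecules at ωB97M-V/def2-TZVP//B3LYP-D3(BJ)/def2-SVP in the gas phase of the phenylthio member lies 3.5 kcal/mol below that of the bromo member.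

Now the transition states. Start with C5-C1, the forming bond at the atom next to C8. C5-C1 at the transition state of the phenylthio member, 1.97 Å, is shorter than that bond at the transition state of the bromo member, 2.03 Å. Then the bond at the other end of the diene, where C3-O4 at the transition state of the phenylthio member, 2.16 Å, is longer than that bond at the transition state of the bromo member, 2.07 Å.

The bond orders are of Wiberg's kind, in the IAO basis, at B3LYP-D3(BJ)/def2-SVP. With that in hand, the mean share of their change in bond order that the two forming bonds have made at the transition state of the bromo member, 40%, and that at the transition state of the phenylthio member, 40%, are about the same. Inside one member, C5-C1 is further along than C3-O4 at the transition state of the phenylthio member. On how evenly the two bonds move, the synchronicity at the transition state of the bromo member, 0.83, is larger than that at the transition state of the phenylthio member, 0.73. Along the path, the transition state is central in both members.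

Where the step ends, the reaction energy in electronic energy between the separate, relaxed molecules of the two sides at ωB97M-V/def2-TZVP//B3LYP-D3(BJ)/def2-SVP in the gas phase for the bromo member, -31.0 kcal/mol, and that for the phenylthio member, -31.7 kcal/mol, are about the same. For a second look at the barriers, the barrier in electronic energy above the separated molecules at B3LYP-D3(BJ)/def2-SVP in the gas phase for the bromo member, 15.1 kcal/mol, is higher than that for the phenylthio member, 10.5 kcal/mol.

Does the C3-O4 distance at the transition state go along with the barrier in this pair?

In this pair the lower barrier in electronic energy above the separated molecules at ωB97M-V/def2-TZVP//B3LYP-D3(BJ)/def2-SVP in the gas phase goes with the longer C3-O4 distance at the transition state.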